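On seeing `CC(=O)/[CH:5]=[N+:9](\C)[CH2-:7].CO[C:2](C)=[CH2:1]>>CO[C@:2]1(C)[CH2:7][N:9](C)[C@H:5](C(C)=O)[CH2:1]1`, the forecaster reasoned that the acetyl group on C5 would pull electron density out of the three-atom unit running from C7 through N9 to C5. The step drawn here, read from left to right, is a 1,3-dipolar cycloaddition of an azomethine ylide to an alkene. Partner A is `[CH2-:7]/[N+:9](C)=[CH:5]/C(C)=O`, which bears C5, C7 and N9, and partner B is `[CH2:1]=[C:2](C)OC`, which bears C1 and C2.

Reading the drawing: N9 carries the formal positive charge, a methyl group and a double bond to C5. C5 bears the acetyl group and one hydrogen. C7 is a methylene end with the formal negative charge. On the other side, C1 is a bare methylene end, double-bonded to C2, and C2 carries a methyl and a methoxy group. Two bonds form, C5-C1 and C7-C2, and C1-C2 and C5-N9 each drop to a single bond. The product as drawn is a five-membered ring containing the nitrogen.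

The forecaster reasoned that the methoxy group on C2 would push density into the alkene and would put the largest nucleophilic character on C1. It concluded that the best match should be C1 with C5, so C5-C1 should be the shorter of the two forming bonds. The forecaster expected C7-C2 to stay much longer. That bond would join the bare methylene end to a carbon with two substituents, and its orbital match should be weaker. The barrier should reflect a good pairing set against an alkene that is not strongly activated and a forming bond at a tertiary carbon. With both forming bonds still long, the saddle point should be early.

Now the calculation. The optimised saddle point has a single imaginary frequency of 423i cm-1, and the path runs in one stage.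

How long are the forming bonds there? The structure has a C5-C1 distance of 2.42 Å at the transition state. The forecast of 2.15 Å for C5-C1 turned out 0.27 Å too short. The second forming bond comes out with a C7-C2 distance of 2.15 Å. The forecast of 2.55 Å for C7-C2 turned out 0.40 Å too long. In direct comparison, C7-C2 at the transition state, 2.15 Å, is shorter than C5-C1, 2.42 Å. For scale, the path ends with a C5-C1 distance of 1.54 Å at the product end of the path and a C7-C2 distance of 1.55 Å.

The bond orders are of Wiberg's kind, in the IAO basis and the charges are IAO charges, at B3LYP-D3(BJ)/def2-SVP. How far have the bonds changed at the saddle point? The two new bonds stand at a bond order of 0.29 for C5-C1 at the transition state and a bond order of 0.39 for C7-C2. The two bonds already present in the partners stand at a bond order of 1.46 for C1-C2 and a bond order of 1.31 for C7-N9. C5-C1 makes up 35% of the stretching of the two forming bonds in the imaginary mode, and C7-C2 makes up 65% of the stretching of the two forming bonds in the imaginary mode. C5-C1 has covered 29% of the way to its product bond order at the transition state, and C7-C2 has covered 41% of the way to its product bond order. On average the two forming bonds stand at 35% of their change in bond order. The blind forecast that the transition state would be early holds: the saddle point is early.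

What do the frontier orbitals look like? On one side the calculation has the HOMO of partner A at -5.2 eV at B3LYP-D3(BJ)/def2-SVP and the LUMO of partner A at -1.5 eV at B3LYP-D3(BJ)/def2-SVP. On the other it has the HOMO of partner B at -6.1 eV at B3LYP-D3(BJ)/def2-SVP and the LUMO of partner B at 1.0 eV at B3LYP-D3(BJ)/def2-SVP. Crossing these over, the gap from the HOMO of partner A to the LUMO of partner B at B3LYP-D3(BJ)/def2-SVP, 6.2 eV, is larger than the gap from the HOMO of partner B to the LUMO of partner A at B3LYP-D3(BJ)/def2-SVP, 4.7 eV. In the charge count, partner A has given up 0.06 e of charge at the transition state, and partner B has taken up 0.06 e of charge at the transition state.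

Now the energies. Energies are given in electronic energy at ωB97M-V/def2-TZVP//B3LYP-D3(BJ)/def2-SVP in the gas phase and a barrier is counted from the complex of the two partners, unless something else is named. Over the whole step, the calculation arrives at a reaction energy of -44.2 kcal/mol in electronic energy between the minima at the two ends of the path at ωB97M-V/def2-TZVP//B3LYP-D3(BJ)/def2-SVP in the gas phase.

What does it cost to bring each partner into shape? On that question, the electronic distortion energy of partner A at B3LYP-D3(BJ)/def2-SVP in the gas phase, 13.6 kcal/mol, and that of partner B, 13.5 kcal/mol, are about the same. Once in shape, the pair has an electronic interaction energy of -18.8 kcal/mol between the two distorted partners at the transition state at B3LYP-D3(BJ)/def2-SVP in the gas phase.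

How high is the climb? For the climb itself, level after level on the same structures (the saddle point and the minima on both sides, from B3LYP-D3(BJ)/def2-SVP), the barrier in electronic energy above the complex of the two partners in the gas phase reads 18.1 kcal/mol at B3LYP-D3(BJ)/def2-SVP, 20.7 kcal/mol at B3LYP/6-31G(d), 18.0 kcal/mol at M06-2X/6-311+G(d,p), 19.6 kcal/mol at ωB97X-D/6-311+G(d,p) and 19.0 kcal/mol at ωB97M-V/def2-TZVP. The blind forecast of 14.0 kcal/mol for the barrier in electronic energy above the complex of the two partners at ωB97M-V/def2-TZVP//B3LYP-D3(BJ)/def2-SVP in the gas phase turned out 5.0 kcal/mol too low.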